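`Cl/[C:8]([CH+][CH:6]=[CH2:4])=[CH:5]\Cl`

Note to self on this step. C5 carries a chlorine and one hydrogen, and C8, its double-bond partner, carries the second chlorine. C4 is a bare methylene end, double-bonded to C6. Between C6 and C8 sits the carbon with the formal positive charge. As drawn: `Cl/[C:8]([CH+][CH:6]=[CH2:4])=[CH:5]\Cl>>Cl[C:8]1=C[CH+:6][CH2:4][C@@H:5]1Cl`. C4-C5 is the new bond, so a five-membered ring closes. C4-C6 drops to a single bond, C8-C5 drops to a single bond, and the bond from C8 to the carbon that carried the formal charge rises to a double bond. As drawn, from left to right, this step is a 4 pi electrocyclic ring closure of a pentadienyl cation.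

What do I mean when I write down the barrier of this step? How high is it in each kind of energy, and how far does it move with the level and the medium?

What follows is electronic energy at ωB97M-V/def2-TZVP on geometries from B3LYP-D3(BJ)/def2-SVP in the gas phase wherever nothing else is named, with each barrier counted from the reactant at its lowest located minimum. Bare electronic energy is the starting point, and here the step has a barrier in electronic energy above the reactant at its lowest located minimum at ωB97M-V/def2-TZVP//B3LYP-D3(BJ)/def2-SVP in the gas phase that comes to 11.8 kcal/mol.

Now through the kinds of energy, one at a time. With the vibrations' zero-point term in, the calculation has a barrier in electronic energy with zero-point energy above the reactant at its lowest located minimum at ωB97M-V/def2-TZVP//B3LYP-D3(BJ)/def2-SVP in the gas phase that comes to 11.4 kcal/mol. Enthalpy is next, with a barrier in enthalpy above the reactant at its lowest located minimum at ωB97M-V/def2-TZVP//B3LYP-D3(BJ)/def2-SVP in the gas phase that comes to 10.7 kcal/mol. Then comes free energy, where the saddle point carries a barrier in free energy (harmonic, 1 atm) above the reactant at its lowest located minimum at ωB97M-V/def2-TZVP//B3LYP-D3(BJ)/def2-SVP in the gas phase that comes to 12.3 kcal/mol.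

The Grimme treatment of low modes gives each vibration an entropy between that of a harmonic oscillator and that of a free rotor, nearer the rotor the softer the vibration, while zero-point energy and enthalpy stay harmonic. With those low modes, the step has a barrier in free energy (low modes after Grimme, 1 atm) above the reactant at its lowest located minimum at ωB97M-V/def2-TZVP//B3LYP-D3(BJ)/def2-SVP in the gas phase that comes to 12.1 kcal/mol. The standard state is the remaining switch: the harmonic treatment then stands at a barrier in free energy (harmonic, 1 M) above the reactant at its lowest located minimum at ωB97M-V/def2-TZVP//B3LYP-D3(BJ)/def2-SVP in the gas phase that comes to 12.3 kcal/mol, and the low-mode treatment at a barrier in free energy (low modes after Grimme, 1 M) above the reactant at its lowest located minimum at ωB97M-V/def2-TZVP//B3LYP-D3(BJ)/def2-SVP in the gas phase that comes to 12.1 kcal/mol.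

Same geometries, other methods now. Keeping the structures of the saddle point and of the minima on both sides as B3LYP-D3(BJ)/def2-SVP gave them, the barrier in electronic energy above the reactant at its lowest located minimum in the gas phase is 14.2 kcal/mol at B3LYP-D3(BJ)/def2-SVP, 12.6 kcal/mol at M06-2X/6-311+G(d,p), 12.7 kcal/mol at ωB97X-D/6-311+G(d,p) and 11.8 kcal/mol at ωB97M-V/def2-TZVP. Against the geometry's own level, the two shifts are worth writing out. In electronic energy in the gas phase, the change from B3LYP-D3(BJ)/def2-SVP to M06-2X/6-311+G(d,p)//B3LYP-D3(BJ)/def2-SVP lowers the barrier, counted from the reactant at its lowest located minimum, by 1.6 kcal/mol. Likewise, in electronic energy in the gas phase, the change from B3LYP-D3(BJ)/def2-SVP to ωB97X-D/6-311+G(d,p)//B3LYP-D3(BJ)/def2-SVP lowers the barrier, counted from the reactant at its lowest located minimum, by 1.5 kcal/mol.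

Solvent shifts come last, two continuum models for each of two solvents. Going from the gas phase to a conductor-like polarizable continuum model of acetonitrile at B3LYP-D3(BJ)/def2-SVP, in electronic energy, lowers the barrier, counted from the reactant at its lowest located minimum, by 1.6 kcal/mol. With the other model of that solvent, going from the gas phase to the SMD (solvation model based on density) continuum model of acetonitrile at B3LYP-D3(BJ)/def2-SVP, in electronic energy, lowers the barrier, counted from the reactant at its lowest located minimum, by 2.4 kcal/mol. The second solvent gets the same pair. Going from the gas phase to a conductor-like polarizable continuum model of toluene at B3LYP-D3(BJ)/def2-SVP, in electronic energy, moves the barrier, counted from the reactant at its lowest located minimum, by 1.0 kcal/mol, which counts as about the same. And going from the gas phase to the SMD (solvation model based on density) continuum model of toluene at B3LYP-D3(BJ)/def2-SVP, in electronic energy, lowers the barrier, counted from the reactant at its lowest located minimum, by 1.8 kcal/mol.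

Where does the step lead? The ring closure shows a -26.4 kcal/mol reaction energy in electronic energy between the minima at the two ends of the path at ωB97M-V/def2-TZVP//B3LYP-D3(BJ)/def2-SVP in the gas phase. The same path also shows a -21.1 kcal/mol reaction energy in electronic energy between the minima at the two ends of the path at B3LYP-D3(BJ)/def2-SVP in the gas phase.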